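`CO[C:5]1=[CH:9][CH:8]=[CH:3][C@@H:2]1[SiH3:7]>>CO[C:5]1([SiH3:7])[CH:9]=[CH:8][CH:3]=[CH:2]1`

`c1cncc([C:5]2=[CH:9][CH:8]=[CH:3][C@H:2]2[SiH3:7])c1>>c1cncc([C:5]2([SiH3:7])[CH:2]=[CH:3][CH:8]=[CH:9]2)c1`

Taken from left to right as drawn, the one reaction is a [1,5]-sigmatropic shift of a silyl group around a cyclopentadiene ring and so is the other.

Same in both: a five-membered carbon ring, with C2, C3, C8, C9 and C5 in that order around it, and one silyl group on it, its silicon labelled Si7. Left-hand side of each reaction: a cyclopentadiene with Si7 on C2, the one saturated ring carbon, which also holds a hydrogen and is bonded to C5. Right-hand side: Si7 on C5, which is now the saturated ring carbon. New on the right-hand side is Si7-C5, which forms; gone is Si7-C2, which breaks. In the ring, C2-C3 rises to a double bond, and so does C9-C8. C5-C9 drops to a single bond, and so does C8-C3.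

The one group changed is the substituent on C5. In the methoxy member it is a methoxy group, bonded through its oxygen. In the 3-pyridyl member it is a pyridine ring, bonded through a ring carbon with one carbon between it and the ring nitrogen. On both sides this group stands directly on C5, an atom whose bonds change. On the left-hand side, C5 is next to C2, which holds Si7; on the right-hand side, the group shares C5 with Si7.

Neither the kind of energy nor the medium changes: each number is an electronic reaction energy in the gas phase; a reaction energy is, for both members, the difference between the reactant and the product, each at its lowest located minimum, left-hand side subtracted from right-hand side; a difference of 1.0 kcal/mol or less is too close to call; above that, the lower reaction energy is the more negative or less positive one; reactants and products keep the structures optimised at B3LYP-D3(BJ)/def2-SVP, at whichever level their energy is computed.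

At M06-2X/def2-TZVP the methoxy member shows a reaction energy of 14.5 kcal/mol, the 3-pyridyl member one of 6.2 kcal/mol: the 3-pyridyl member is lower in reaction energy by 8.3 kcal/mol.

The methoxy member has a reaction energy of 14.1 kcal/mol at ωB97M-V/def2-TZVP, the 3-pyridyl member one of 5.5 kcal/mol; the two differ by 8.6 kcal/mol, with the 3-pyridyl member the lower.

Subtracting the methoxy member's reaction energy from the 3-pyridyl member's gives the energy of a formal exchange: the 3-pyridyl member's reaction forwards, the methoxy member's backwards.

The shifts from M06-2X/def2-TZVP to ωB97M-V/def2-TZVP are -0.4 kcal/mol (the methoxy member) and -0.7 kcal/mol (the 3-pyridyl member); that takes the difference from -8.3 kcal/mol to -8.6 kcal/mol: a change of 0.3 kcal/mol.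

Within the class (132 counted pairs from 107 reactions), 0.3 kcal/mol is the median size of a difference's change, 0.4 kcal/mol that of a reaction energy's shift; in eight pairs out of ten the change is 0.6 kcal/mol or less; a lower member can be named at M06-2X/def2-TZVP in 114 pairs: at ωB97M-V/def2-TZVP the same member is lower in 111, the other in none, and the call is too close in 3; that count includes this pair.

For a pair of the class that was not counted, take the difference at ωB97M-V/def2-TZVP to be its value at M06-2X/def2-TZVP: within 0.6 kcal/mol of that value eight times out of ten; the lower member stays the lower in 111 of 114 pairs that can be ranked; one reaction energy alone shifts by 0.4 kcal/mol in the median, more than the 0.3 kcal/mol of a difference but short of double; what is measured is the change of level, not the error of either level.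

In this pair the difference changes by 0.3 kcal/mol, within the rule's 0.6 kcal/mol; and the 3-pyridyl member keeps the lower reaction energy from M06-2X/def2-TZVP to ωB97M-V/def2-TZVP.

How often such an estimate holds was counted on some computed cases of the class; for further cases it may hold less often.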